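Start with the groups beside the reacting atoms in `O=c1o[cH:1][cH:8][cH:5][cH:6]1.CO[CH:7]=[CH2:9]>>CO[C@H:7]1[C@@H:6]2C(=O)O[C@@H:1]([CH:8]=[CH:5]2)[CH2:9]1`. The ring oxygen is bonded to C1, and the carbonyl carbon of the ring is bonded to C6. C8 and C5 lie between these two ends of the carbon chain. The methoxy group sits on C7, and C9 is a methylene end. Read across the arrow, C6-C7 forms, C1-C9 forms, C7-C9 drops to a single bond and C5-C8 rises to a double bond. The step drawn here, read from left to right, is a Diels-Alder reaction of a 2-pyrone with an alkene.

The forecaster reasoned that the methoxy group on C7 would make C9 the electron-rich end of the alkene. It reasoned that the ring oxygen would leave C1 the more electron-poor end of the diene. On that reasoning C1-C9 should change before C6-C7. The forecaster assumed one stage, with a single transition state and no intermediate.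

The forecaster judged the pyrone ring a reluctant diene. It judged the alkene only modestly activated, and it based its estimate of the barrier on these two points. The forecaster reasoned that both partners would lose conjugation and that the ring would have to pucker. It expected a central transition state because one bond would still be loosely formed.

Now the path itself. Here the level is B3LYP-D3(BJ)/def2-SVP in the gas phase, energies are told in electronic energy and a barrier is measured from the complex of the two partners, save where something else is named. The bond orders are of Wiberg's kind, in the IAO basis. The two atom pairs to watch are C6 with C7 and C1 with C9: 25% of the way along the stretch of the path in which the bonds change, the electronic energy at B3LYP-D3(BJ)/def2-SVP in the gas phase lies 16.6 kcal/mol above the complex of the two partners; C6-C7 measures 2.74 Å (bond order 0.12), C1-C9 measures 2.13 Å (0.30).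

Where does the transition state lie? The transition state is reached at 36% of the stretch of the path in which the bonds change. The blind forecast that the transition state would be central does not hold: early or late is judged here by the bond orders: on average the two forming bonds have come 38% of their way at the transition state (early under 40%, late over 60%), which makes it early; the place on the way, in per cent of the stretch, is a second measure.

How high is that point? The calculation gives a 22.6 kcal/mol barrier at ωB97M-V/def2-TZVP//B3LYP-D3(BJ)/def2-SVP in the gas phase, in electronic energy, above the complex of the two partners, beside a 19.3 kcal/mol barrier at B3LYP-D3(BJ)/def2-SVP in the gas phase, in electronic energy, above the complex of the two partners. The blind forecast of 22.0 kcal/mol for the barrier in electronic energy above the complex of the two partners at B3LYP-D3(BJ)/def2-SVP in the gas phase was 2.7 kcal/mol too high.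

Do the two new bonds change together or one after the other? C1-C9 is half changed at 35% of the stretch of the path in which the bonds change, and C6-C7 is half changed at 62% of that stretch. The sequence: the blind forecast that C1-C9 would change before C6-C7 along the path holds: along the path C1-C9 changes before C6-C7. The forecast that the path would run in one stage holds: along the path the bonds change in one stage.

Now C6-C7 once more, with C1-C9 beside it: 75% of the way along the stretch of the path in which the bonds change, the electronic energy at B3LYP-D3(BJ)/def2-SVP in the gas phase lies 5.1 kcal/mol above the complex of the two partners; C6-C7 measures 2.16 Å (bond order 0.60), C1-C9 measures 1.58 Å (0.93).

The point at 75% of that stretch is not the path's end: its energy stands 23.6 kcal/mol above the minimum at the product end of the path. The whole step comes to a -18.5 kcal/mol reaction energy at B3LYP-D3(BJ)/def2-SVP in the gas phase, in electronic energy, between the minima at the two ends of the path.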